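Student: Which bonds have to break in `O=[S:6]1(=O)[CH2:4][CH:3]=[CH:10][CH:1]=[C:7](c2ccc(Br)cc2)[CH2:8]1>>O=[S:6]=O.Brc1ccc([C:7](/[CH:1]=[CH:10]\[CH:3]=[CH2:4])=[CH2:8])cc1`, and how far does the barrier of this step depend on the kind of calculation?

Tutor: The bonds to break are C4-S6 and C8-S6, and the drawing shows no new bond between atoms that start out unbonded. As drawn, from left to right, this step is a cheletropic loss of sulfur dioxide from a 2,7-dihydrothiepine 1,1-dioxide to a hexa-1,3,5-triene whose middle double bond is cis along the chain.

Start with the reactant. Its ring has seven atoms, in the order S6, C4, C3, C10, C1, C7, C8, and it closes from C8 back to S6. The sulfur S6 bears two oxygen atoms, each drawn with a double bond, and its other two neighbours are the ring carbons C4 and C8. Both of these carbons are methylene groups, each bearing two hydrogens. The ring carries two double bonds, one between C3 and C10 and one between C1 and C7. C3, C10 and C1 each bear one hydrogen, and C7 bears a phenyl ring with a bromine in the para position.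

S6 leaves with its two oxygen atoms as sulfur dioxide. The open carbon chain has a new pattern of bonds: C4-C3 rises to a double bond, C10-C1 rises to a double bond and C7-C8 rises to a double bond, while C3-C10 drops to a single bond and C1-C7 drops to a single bond. C4 and C8 are now methylene ends, and C7 bears the bromophenyl group beside its new double bond to C8.

Electronic energies in the gas phase, barriers from the reactant at its lowest located minimum; both levels on geometries from B3LYP-D3(BJ)/def2-SVP. This step's barrier is 19.7 kcal/mol at B3LYP/def2-SVP and 21.2 kcal/mol at B3LYP-D3(BJ)/def2-SVP: it moves by +1.5 kcal/mol. Computed alike, 137 steps of its class show a median move of +1.6 kcal/mol; eight of ten moves range from +0.9 kcal/mol to +1.8 kcal/mol: this step lies inside that span. For a next step computed alike, put the B3LYP-D3(BJ)/def2-SVP barrier at the B3LYP/def2-SVP barrier plus the class's median, allowance 0.7 kcal/mol: eight of ten or more of the steps counted came within the allowance. 1.5 kcal/mol is this step's miss with nothing added, 0.1 kcal/mol its miss with the median added (19.7 kcal/mol gives 21.3 kcal/mol, against 21.2 kcal/mol at B3LYP-D3(BJ)/def2-SVP); the second is within the allowance. This step is itself among the 137 steps counted. On the same geometries the more reliable ωB97M-V/def2-TZVP gives this step a barrier of 38.1 kcal/mol.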